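Reacting atoms in `C=C[CH2:7][CH2:2][O:4][C:9](SC)=[S:8]>>C=C[CH:7]=[CH2:2].CS[C:9](=[O:4])[SH:8]`: C7 carries a vinyl group, H7 and one further hydrogen, C2 is a methylene bonded to C7 and O4, and C9 carries O4, the thiocarbonyl sulfur S8 and a methylthio group. The step drawn here, read from left to right, is a Chugaev elimination.

Left side, one molecule: `C=C[CH2:7][CH2:2][O:4][C:9](=[S:8])SC`, a xanthate ester with a butenyl chain on O4. Right side, two molecules: butadiene, `C=C[CH:7]=[CH2:2]`, and `CS[C:9](=[O:4])[SH:8]`, a dithiocarbonate monoester with a thiol sulfur and a methylthio group on its carbonyl carbon. New on the product side: H7-S8, with H7 passing from C7 to S8. Gone: H7-C7 and C2-O4. C7-C2 rises to a double bond, next to the vinyl group. O4-C9 rises to a double bond, and C9-S8 drops to a single bond.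

A reaction energy is the difference between the separate, relaxed molecules of the two sides; the comparison is of electronic energies in the gas phase; the geometries come from B3LYP-D3(BJ)/def2-SVP and stay the same at both levels. This step's reaction energy is 10.3 kcal/mol at M06-2X/def2-TZVP and 9.2 kcal/mol at ωB97M-V/def2-TZVP, a shift of -1.1 kcal/mol. For this class (148 counted steps), the median shift is -0.8 kcal/mol and eight of ten fall between -1.5 kcal/mol and -0.3 kcal/mol; this step, one of those counted, lies inside that span. For a further step of this class, its reaction energy at M06-2X/def2-TZVP less 0.8 kcal/mol stands for the one at ωB97M-V/def2-TZVP, usually to within 0.7 kcal/mol, as far as that span reaches from the median; the margin tells how well the one level can stand in for the other in this class, not how accurate either is. Applied to this step, the rule turns 10.3 kcal/mol into 9.5 kcal/mol (less 0.8 kcal/mol), where ωB97M-V/def2-TZVP gives 9.2 kcal/mol, 0.3 kcal/mol away, inside the margin.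

How often such an estimate holds was counted on some computed cases of the class; for further cases it may hold less often.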